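`Cc1ccc([N+:3]([C-:9](C)[CH:5]=[CH2:2])=[CH2:4])cc1`

A: On N3 sits an aryl ring with a para methyl group, and N3 is drawn double-bonded to the methylene end C4 in `Cc1ccc([N+:3]([C-:9](C)[CH:5]=[CH2:2])=[CH2:4])cc1>>Cc1ccc([N:3]2[C:9](C)=[CH:5][CH2:2][CH2:4]2)cc1`.

B: And the third atom on N3?

A: That is C9, which bears a methyl group and the vinyl group C5-C2. C9 carries the formal negative charge and N3 the formal positive one.

B: What must change to reach the right-hand side?

A: The methylene end C4 meets the vinyl end C2: C4-C2 forms, and a five-membered ring closes through N3, C4, C2, C5 and C9. As drawn, N3-C4 drops to a single bond, C5-C2 drops to a single bond, and C9-C5 rises to a double bond.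

A: The step drawn here, read from left to right, is a 1,5-electrocyclisation of a C-vinyl azomethine ylide.

B: Where do the structures of this path come from?

A: The saddle point and the minima on both sides were optimised at B3LYP-D3(BJ)/def2-SVP, in gas phase. Every other level is a single point on those geometries.

B: Then two questions are open. How high is the barrier to closing C4-C2, and how far does that number differ from level to level?

A: Start with the convention: unless something else is named, barriers are counted from the reactant at its lowest located minimum and given in electronic energy, in the gas phase, at B3LYP-D3(BJ)/def2-SVP. The calculation finds a barrier of 11.3 kcal/mol at B3LYP-D3(BJ)/def2-SVP in the gas phase, in electronic energy, above the reactant at its lowest located minimum.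

B: And at PBE0-D3(BJ)/def2-SVP?

A: The single point there comes to a barrier of 10.3 kcal/mol at PBE0-D3(BJ)/def2-SVP//B3LYP-D3(BJ)/def2-SVP in the gas phase, in electronic energy, above the reactant at its lowest located minimum.

B: Next, M06-2X/6-311+G(d,p) and ωB97X-D/6-311+G(d,p)?

A: The first of these returns a barrier of 11.1 kcal/mol at M06-2X/6-311+G(d,p)//B3LYP-D3(BJ)/def2-SVP in the gas phase, in electronic energy, above the reactant at its lowest located minimum. The second returns a barrier of 10.5 kcal/mol at ωB97X-D/6-311+G(d,p)//B3LYP-D3(BJ)/def2-SVP in the gas phase, in electronic energy, above the reactant at its lowest located minimum.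

B: What about the energy between the two ends of the step, in the same order?

A: The step starts with a reaction energy of -40.1 kcal/mol at B3LYP-D3(BJ)/def2-SVP in the gas phase, in electronic energy, between the reactant and the product, each at its lowest located minimum. Next stands a reaction energy of -46.3 kcal/mol at PBE0-D3(BJ)/def2-SVP//B3LYP-D3(BJ)/def2-SVP in the gas phase, in electronic energy, between the reactant and the product, each at its lowest located minimum. Then comes a reaction energy of -43.7 kcal/mol at M06-2X/6-311+G(d,p)//B3LYP-D3(BJ)/def2-SVP in the gas phase, in electronic energy, between the reactant and the product, each at its lowest located minimum. The list closes with a reaction energy of -45.8 kcal/mol at ωB97X-D/6-311+G(d,p)//B3LYP-D3(BJ)/def2-SVP in the gas phase, in electronic energy, between the reactant and the product, each at its lowest located minimum.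

B: Back to the barrier. How far does each single point stand from the geometry's own level?

A: With B3LYP-D3(BJ)/def2-SVP as the reference, PBE0-D3(BJ)/def2-SVP//B3LYP-D3(BJ)/def2-SVP moves the barrier, counted from the reactant at its lowest located minimum, by no more than 1.0 kcal/mol, in electronic energy in the gas phase: the two values count as about the same.

B: And the next one?

A: With B3LYP-D3(BJ)/def2-SVP as the reference, M06-2X/6-311+G(d,p)//B3LYP-D3(BJ)/def2-SVP moves the barrier, counted from the reactant at its lowest located minimum, by no more than 0.2 kcal/mol, in electronic energy in the gas phase: the two values count as about the same.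

B: And the remaining one?

A: With B3LYP-D3(BJ)/def2-SVP as the reference, ωB97X-D/6-311+G(d,p)//B3LYP-D3(BJ)/def2-SVP moves the barrier, counted from the reactant at its lowest located minimum, by no more than 0.8 kcal/mol, in electronic energy in the gas phase: the two values count as about the same.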